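The bonds to be made in `Clc1ccc([N:7]=[N+:8]=[N-:1])cc1.C[C:9](C)=[CH2:2]>>C[C:9]1(C)[N:7](c2ccc(Cl)cc2)[N:8]=[N:1][CH2:2]1` are N7-C9 and N1-C2, and in the same step N7-N8 and C9-C2 each drop to a single bond.

The step drawn here, read from left to right, is a 1,3-dipolar cycloaddition of an azide to an alkene.

The azide, `[N-:1]=[N+:8]=[N:7]c1ccc(Cl)cc1`, is a chain of three nitrogen atoms on a benzene ring. N7 is the nitrogen bonded to that ring, N8 is the central nitrogen and carries the formal positive charge, and N1 is the terminal nitrogen and carries the formal negative charge. As drawn, N7-N8 is a double bond. N1-N8 is drawn double on both sides of the arrow. A chlorine atom stands on the ring carbon para to N7.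

The alkene, `[CH2:2]=[C:9](C)C`, has four carbon atoms. Its double bond, C9-C2, joins two unlike ends: C9 bears two methyl groups and no hydrogen, and C2 is a methylene end with two hydrogens.

The drawing pairs these ends with the azide in one way. N7, the nitrogen bearing the aryl group, bonds to C9, the carbon with the methyl groups. N1, the terminal nitrogen, bonds to C2, the methylene end. N8 takes part in neither new bond. The chlorine atom and the two methyl groups stay on the atoms that bear them, and no bond to hydrogen changes.

The product, `C[C:9]1(C)[CH2:2][N:1]=[N:8][N:7]1c1ccc(Cl)cc1`, holds a new five-membered ring of N7, N8, N1, C2 and C9, and it carries no formal charges. N7 now bears the chlorophenyl group, N8 and C9. C9 now bears its two methyl groups, N7 and C2, and C2 keeps its two hydrogens beside its new partner N1.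

Counted from the separated molecules; in this class two molecules meet at the saddle point; all at B3LYP-D3(BJ)/def2-SVP, geometries and harmonic frequencies too, as ideal gases at 298.15 K and 1 atm each.

From electronic to Gibbs free energy a barrier adds three changes: zero-point energy, thermal enthalpy, and entropy times minus the temperature.

13.2 kcal/mol in electronic energy, 26.4 kcal/mol in free energy: a correction of +13.2 kcal/mol.

By itself the entropy term is +12.7 kcal/mol: two molecules that moved freely are one unit at the saddle point, and that motion is now vibration.

Over 470 counted reactions of the class: a median of +13.9 kcal/mol, +12.9 kcal/mol to +15.1 kcal/mol for four in five; here it lies inside that range.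

For a further reaction of the class: its electronic barrier plus 13.9 kcal/mol, margin 1.2 kcal/mol: enough in at least four of five counted reactions.

Here: 13.2 kcal/mol plus 13.9 kcal/mol makes 27.1 kcal/mol, against 26.4 kcal/mol computed: 0.7 kcal/mol apart, inside the margin.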